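Which bonds have to change before `[H]/N=[CH:1]\[N:4]=[N:2]/[H]` can give `[CH2:1]=N` and `[N:2]#[N:4]`? C1-H2 forms. N2-H2 breaks, and C1-N4 breaks as well. The labelled reaction `[H]/N=[CH:1]\[N:4]=[N:2]/[H]>>N=[CH2:1].[N:2]#[N:4]` lets each atom be traced from one side to the other. In the starting molecule H2 is bonded to N2, N2 is bonded to N4, and N4 is bonded to C1. So the hydrogen has to pass from the outer nitrogen of the chain to the carbon, while the carbon lets go of the inner nitrogen. The two nitrogen atoms then leave as a molecule of their own.

What shape does the saddle point take? In the calculation the reacting atoms C1, N4, N2 and H2 form a ring of four atoms there. The saddle point and the minima on both sides of it were optimised at B3LYP-D3(BJ)/def2-SVP in the gas phase. Every other level enters as a single point on those geometries.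

A sceptic now has to ask what a barrier for this step means. From where is it counted, in which kind of energy, and at which level? The convention comes before any number: what follows is electronic energy at B3LYP-D3(BJ)/def2-SVP in the gas phase wherever nothing else is named, with each barrier counted from the minimum at the reactant end of the path.

Then the open questions. How far does the barrier depend on the level that is named with it? What does it do to the number when the same structures are taken to a second level, and to a third?

The shifts are told ahead of the barriers themselves. One single point keeps the basis set of the geometry, and for it the computed answer is that in electronic energy in the gas phase, the change from B3LYP-D3(BJ)/def2-SVP to B3LYP/def2-SVP//B3LYP-D3(BJ)/def2-SVP moves the barrier, counted from the minimum at the reactant end of the path, by 0.2 kcal/mol, which counts as about the same. Then comes the other single point, and here the calculation finds that in electronic energy in the gas phase, the change from B3LYP-D3(BJ)/def2-SVP to M06-2X/def2-TZVP//B3LYP-D3(BJ)/def2-SVP raises the barrier, counted from the minimum at the reactant end of the path, by 2.1 kcal/mol.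

Which absolute barriers stand behind these two shifts? Taken in the same order of levels, with the saddle point and the minima on both sides kept as optimised at B3LYP-D3(BJ)/def2-SVP, the barrier in electronic energy above the minimum at the reactant end of the path in the gas phase comes to 57.3 kcal/mol at B3LYP-D3(BJ)/def2-SVP, 57.5 kcal/mol at B3LYP/def2-SVP and 59.4 kcal/mol at M06-2X/def2-TZVP.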